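`Cl[C:2]([CH:6]=[CH2:9])=[CH2:1].O=[N+]([O-])/[CH:8]=[CH:4]/C(F)(F)F`

Chlorine sits on C2 of `Cl[C:2]([CH:6]=[CH2:9])=[CH2:1]`, beside the methylene end C1; the other methylene end, C9, is joined to C6, which carries one hydrogen. The four carbons run in the order C1, C2, C6, C9, with a double bond at each end of the chain. In `O=[N+]([O-])/[CH:8]=[CH:4]/C(F)(F)F`, the nitro group sits on C8 and the trifluoromethyl group on C4, and these two carbons share a double bond. The step is drawn as `Cl[C:2]([CH:6]=[CH2:9])=[CH2:1].O=[N+]([O-])/[CH:8]=[CH:4]/C(F)(F)F>>O=[N+]([O-])[C@H:8]1[CH2:1][C:2](Cl)=[CH:6][CH2:9][C@@H:4]1C(F)(F)F`.

Reading the product against the two reactants, C8, the carbon with the nitro group, is bonded to C1, the methylene end beside the chlorine-bearing carbon. C4, the carbon with the trifluoromethyl group, is bonded to C9. Two bonds form, C1-C8 and C9-C4, and a six-membered ring closes through C8, C1, C2, C6, C9 and C4. C4-C8 drops to a single bond. C2-C1 drops to a single bond, and so does C9-C6. C6-C2 rises to a double bond, and chlorine stays on C2.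

As drawn, from left to right, this step is a Diels-Alder reaction.

The saddle point and the minima on both sides were optimised at B3LYP-D3(BJ)/def2-SVP. At the saddle point the reacting atoms form a ring of six atoms, and the shape is endo, with the nitro group as the reference group. The further levels, M06-2X/6-31G(d), PBE0-D3(BJ)/def2-TZVP and ωB97X-D/6-311+G(d,p), are single points on those geometries. How high is the barrier at the level of the optimisation? What does each single-point level make of that number, in sign and in size? What reaction energy does each level give?

Here the level is B3LYP-D3(BJ)/def2-SVP in the gas phase, energies are told in electronic energy and a barrier is measured from the separated molecules, save where something else is named. Three shifts come into view once the single points stand beside the optimisation level. To begin with, with B3LYP-D3(BJ)/def2-SVP as the reference, M06-2X/6-31G(d)//B3LYP-D3(BJ)/def2-SVP gives a barrier, counted from the separated molecules, that is 1.7 kcal/mol higher, in electronic energy in the gas phase. Next in line, with B3LYP-D3(BJ)/def2-SVP as the reference, PBE0-D3(BJ)/def2-TZVP//B3LYP-D3(BJ)/def2-SVP gives a barrier, counted from the separated molecules, that is 3.1 kcal/mol higher, in electronic energy in the gas phase. For the third single point, with B3LYP-D3(BJ)/def2-SVP as the reference, ωB97X-D/6-311+G(d,p)//B3LYP-D3(BJ)/def2-SVP gives a barrier, counted from the separated molecules, that is 6.9 kcal/mol higher, in electronic energy in the gas phase. As for the height of the saddle point itself, the barrier in electronic energy above the separated molecules in the gas phase, always with the saddle point and the minima on both sides as optimised at B3LYP-D3(BJ)/def2-SVP, comes to 5.7 kcal/mol at B3LYP-D3(BJ)/def2-SVP, 7.4 kcal/mol at M06-2X/6-31G(d), 8.8 kcal/mol at PBE0-D3(BJ)/def2-TZVP and 12.6 kcal/mol at ωB97X-D/6-311+G(d,p).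

The energy between the two ends of the step is a separate question, taken here in the same order of levels. The optimisation level gives a reaction energy of -55.5 kcal/mol between the separate, relaxed molecules of the two sides, in electronic energy at B3LYP-D3(BJ)/def2-SVP in the gas phase. The first single point gives a reaction energy of -61.0 kcal/mol between the separate, relaxed molecules of the two sides, in electronic energy at M06-2X/6-31G(d)//B3LYP-D3(BJ)/def2-SVP in the gas phase. Next comes a reaction energy of -56.9 kcal/mol between the separate, relaxed molecules of the two sides, in electronic energy at PBE0-D3(BJ)/def2-TZVP//B3LYP-D3(BJ)/def2-SVP in the gas phase. The series closes with a reaction energy of -56.6 kcal/mol between the separate, relaxed molecules of the two sides, in electronic energy at ωB97X-D/6-311+G(d,p)//B3LYP-D3(BJ)/def2-SVP in the gas phase.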